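What has to happen to the bonds in `C[N:9]([C:3](=O)[OH:2])[CH:8](C)C>>C[CH:8](C)[OH:2].C[N:9]=[C:3]=O`, and how high is the barrier?

Let us take it patiently, starting from the bonds: C8-O2 has to form, C8-N9 has to break, C3-O2 has to break, and N9-C3 rises to a double bond. A class here gathers steps in which the same bonds change; in this step a carbon-oxygen bond forms, a carbon-nitrogen bond breaks, a carbon-oxygen bond breaks and a carbon-nitrogen single bond becomes a double bond; its fellow members are steps that start from one molecule, from two public data sets, recomputed here. The sorting looks at the changing bonds and at which of them share an atom, at nothing beyond in the molecule; the members hold up to 10 non-hydrogen atoms.

The single molecule on the left is a carbamic acid. Its nitrogen, N9, bears three carbon groups: a methyl group, an isopropyl group attached through C8, and the acid carbon C3. C8 carries one hydrogen and two methyl groups. C3 carries a doubly bonded oxygen as well as N9 and O2, and O2 is the hydroxyl oxygen of the acid. The four reacting atoms are bonded in a chain, running C8, N9, C3, O2, and the new bond joins the two ends of that chain. At the saddle point these reacting atoms form a ring of four atoms.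

Two molecules stand on the right. In the alcohol, C8 bears O2 where it bore N9. In methyl isocyanate, N9 is left with its methyl group and a double bond to C3, and C3 stands between two double bonds, one to N9 and one to its own oxygen.

In this class one molecule passes through the saddle point; its barriers here are measured from the minimum at the reactant end of the path, at B3LYP-D3(BJ)/def2-SVP, on that level's own geometries and harmonic frequencies, the gas ideal at 1 atm, 298.15 K. To reach a free energy of activation the electronic barrier is corrected for zero-point energy, for thermal enthalpy and, through minus the temperature times its change, for entropy. This step's barrier: 87.7 kcal/mol in electronic energy, 83.3 kcal/mol in free energy; the correction is -4.4 kcal/mol. -0.9 kcal/mol is the entropy term by itself: translation and nearly all rotation of the single molecule carry through to the saddle point unchanged. 134 steps of the class are counted: their median correction is -2.9 kcal/mol, and four of five run from -4.4 kcal/mol to -1.5 kcal/mol; this step's correction lies at the lower end of that range. An estimate for a further step of the class: its electronic barrier with 2.9 kcal/mol taken off, give or take 1.5 kcal/mol; at least four counted steps in five bear that out. What the median correction gives here, 84.8 kcal/mol, misses the computed 83.3 kcal/mol by 1.5 kcal/mol: inside the margin.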